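The forecaster thought at once of a formyl group changing places. You can check that reading against the drawn structures yourself. The reactant is `C/[C:7](O)=[C:6](\N)[CH2:2][CH:5]=O` and the product is `C[C@@:7](O)([CH:5]=O)[C:6](N)=[CH2:2]`. C5 is the carbon of the formyl group. In the reactant it is bonded to the methylene carbon C2, in the product to C7, the carbon that bears the hydroxy group and a methyl group. Between the two pictures C7-C5 forms and C2-C5 breaks. C6, which carries the amino group, stands between C2 and C7. C7-C6 drops to a single bond, and C2-C6 rises to a double bond. How many atoms take part? Four: C5, C2, C6 and C7 form the ring of reacting atoms at the saddle point.

What did the forecaster make of this? The forecaster reasoned that the amino and hydroxy groups push electron density toward C7 (mistakenly in the case of the hydroxy group, which sits on C7 and pushes π density toward C6). In the forecaster's view this should let C7 capture the carbon of the formyl group. The forecaster pictured the formyl group at the saddle point as a bridging fragment held by two partial bonds. It reasoned that the two donor groups would steady the charge on the three-carbon backbone only weakly. The forecaster judged a shift of this kind to be a disfavoured closed-shell process, so it expected a tall barrier. The forecaster thought the product would be the less stabilised side. It expected both partial bonds to be stretched well beyond ordinary single bonds, with the forming C7-C5 a little longer than the breaking C2-C5. The forecaster concluded that the transition state should be called central.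

Now the calculation, geometry first. The saddle point shows C7-C5 at 1.77 Å and C2-C5 at 1.78 Å at the transition state. A word on definitions: charges are IAO charges and bond orders are Wiberg bond orders in the IAO basis, at B3LYP-D3(BJ)/def2-SVP on the data set's geometries. The calculation gives a C7-C5 bond order of 0.65 at the transition state and a C2-C5 bond order of 0.67. For the backbone it gives a C2-C6 bond order of 1.15 and a C7-C6 bond order of 1.06. On how far each has come: C7-C5 stands at 69% of its change in bond order, and C2-C5 stands at 34% of its change in bond order. Where does the charge sit? The calculation gives a charge of 0.18 e on C5, a charge of -0.36 e on C2 and a charge of 0.16 e on C7.

How high is the climb? A convention is needed here: what follows is electronic energy at B3LYP-D3/TZVP in the gas phase wherever nothing else is named, with each barrier counted from the reactant as the data set optimised it on its own. The energies are the RGD1 data set's own, at B3LYP-D3/TZVP; the set assigned the saddle point to this reaction with a trained classifier and reports no path followed from it at a DFT level; bond orders and charges are ours, at B3LYP-D3(BJ)/def2-SVP on the data set's geometries. The calculation gives a barrier of 41.2 kcal/mol in electronic energy at B3LYP-D3/TZVP in the gas phase (above the reactant as the data set optimised it on its own). For the two sides it gives a reaction energy of -2.0 kcal/mol in electronic energy at B3LYP-D3/TZVP in the gas phase (between the molecules of the two sides, each as the data set optimised it on its own). For the way back it gives a 43.3 kcal/mol reverse barrier in electronic energy at B3LYP-D3/TZVP in the gas phase (above the product as the data set optimised it on its own).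

Now take the guesses one at a time. On the barrier: the blind forecast of 45.0 kcal/mol for the barrier in electronic energy at B3LYP-D3/TZVP in the gas phase (above the reactant as the data set optimised it on its own) came out 3.8 kcal/mol too high. On the forming bond: the blind forecast of 2.22 Å for C7-C5 at the transition state came out 0.45 Å too long. On the breaking bond: the forecast of 2.15 Å for C2-C5 came out 0.37 Å too long. On the look of the saddle point: the blind forecast that the transition state would be central holds: this is a central transition state.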